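`CC(C)(CC#N)[c:5]1[n:2][s:3][c:1](=O)[o:7]1>>CC(C)(CC#N)[C:5]#[N+:2][S-:3].O=[C:1]=[O:7]`

`CC(=O)C(C)(C)[c:5]1[n:2][s:3][c:1](=O)[o:7]1>>CC(=O)C(C)(C)[C:5]#[N+:2][S-:3].O=[C:1]=[O:7]`

Read from left to right, both reactions drawn here are of one class: each is a loss of carbon dioxide from a 1,3,4-oxathiazol-2-one to a nitrile sulfide.

The single change between the two structures is one group: the cyanomethyl member carries a cyanomethyl group where the acetyl member carries an acetyl group. In each reactant this group stands on a saturated carbon that also bears two methyl groups and is bonded to the ring atom C5. The changed group thus sits on the atom next to a reacting atom, and on no reacting atom itself. Its cyano or carbonyl unit is drawn unchanged on both sides of the arrow. The ring has five members, in the sequence C5, N2, S3, C1, O7, and C1 also carries a carbonyl oxygen outside the ring. In both reactions two ring bonds break, C5-O7 and S3-C1, and the ring falls apart into two molecules. C1-O7 rises to a double bond, which makes one product carbon dioxide, built from C1, O7 and the carbonyl oxygen. The other product is a nitrile sulfide. In it, C5 keeps its saturated carbon substituent and is joined to N2 by a triple bond, S3 remains attached to N2, and the formal charges are drawn as positive on N2 and negative on S3.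

Two barriers that lie 1.0 kcal/mol or less apart count as too close to call; the numbers compared are electronic energies in the gas phase; the two barriers have one kind of zero: the reactant at its lowest located minimum; the geometries come from B3LYP-D3(BJ)/def2-SVP for both levels.

At M06-2X/def2-TZVP the barrier is 39.5 kcal/mol for the cyanomethyl member and 37.8 kcal/mol for the acetyl member: the two lie 1.7 kcal/mol apart, and the acetyl member has the lower barrier.

The cyanomethyl member comes to a barrier of 40.4 kcal/mol at ωB97M-V/def2-TZVP, the acetyl member to one of 38.8 kcal/mol; between the two lies a gap of 1.6 kcal/mol, the acetyl member being the lower.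

Set against M06-2X/def2-TZVP, ωB97M-V/def2-TZVP moves the cyanomethyl member's barrier by +0.9 kcal/mol and the acetyl member's by +1.0 kcal/mol; the gap between the two, counted as the acetyl member's barrier less the cyanomethyl member's, changes from -1.7 kcal/mol to -1.6 kcal/mol, by 0.1 kcal/mol.

Taking the counted pairs of the class together, 189 pairs of 157 reactions, 1.1 kcal/mol is the median size of a barrier's move and 0.1 kcal/mol that of a gap's; eight of ten gaps move by 0.3 kcal/mol or less; 97 of the pairs have a gap that is called at M06-2X/def2-TZVP: at ωB97M-V/def2-TZVP the order is kept in 96 of these, turned round in none and too close to call in 1; this pair is among those counted.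

Turning to a further pair of the class, what the gap is at M06-2X/def2-TZVP serves as the estimate at ωB97M-V/def2-TZVP, and 0.3 kcal/mol is what eight of ten keep within; a single barrier is another matter: its median move, 1.1 kcal/mol, is at least twice the gap's, 0.1 kcal/mol; what is counted is how the change of level carries through a pair, not the error of either level.

This pair's gap moves by 0.1 kcal/mol, within the 0.3 kcal/mol that eight of ten keep; the acetyl member has the lower barrier at M06-2X/def2-TZVP and at ωB97M-V/def2-TZVP alike: the order holds.

How often such an estimate holds was counted on some computed cases of the class; for further cases it may hold less often.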